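Start with the bonds you have to make and the bonds that change, and read them straight off the drawn reaction: `C=C/C=C/[c:9]1o[cH:4][cH:1][cH:3]1.CNC(=O)[CH:7]=[CH2:2]>>C=C/C=C/[C@@:9]12O[C@@H:4]([CH:1]=[CH:3]1)[CH2:2][C@@H:7]2C(=O)NC`. Two new bonds form, C9-C7 and C4-C2. Now look at what that does to the furan ring. C9-C3 drops to a single bond, C1-C4 drops to a single bond, and C3-C1 rises to a double bond. On the other partner, C7-C2 drops to a single bond. And the ring oxygen? It stays bonded to C9 and to C4, and in the product it bridges those two atoms across a ring of six carbons: C9, C3, C1, C4, C2 and C7. The chain on C9 keeps both of its double bonds, and the methylcarbamoyl group stays on C7. The step drawn here, read from left to right, is a Diels-Alder reaction. The transition state on this path is exo, and its reacting atoms form a ring of six atoms.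

Now for the questions you should put to this step. How high is the barrier on the way from the separated molecules to that saddle point? One saddle point can carry several numbers, all correct, so which one are you quoting? And where does the step end, relative to where it began?

Let us fix the terms: here the level is ωB97M-V/def2-TZVP//B3LYP-D3(BJ)/def2-SVP in the gas phase, energies are told in electronic energy and a barrier is measured from the separated molecules, save where something else is named. The climb to the saddle point comes out as a barrier of 18.4 kcal/mol in electronic energy above the separated molecules at ωB97M-V/def2-TZVP//B3LYP-D3(BJ)/def2-SVP in the gas phase.

What happens if you hold the geometries still and change only the method used for the energy? The barrier in electronic energy above the separated molecules in the gas phase, always with the saddle point and the minima on both sides as optimised at B3LYP-D3(BJ)/def2-SVP, comes to 12.7 kcal/mol at B3LYP-D3(BJ)/def2-SVP, 12.1 kcal/mol at B3LYP-D3(BJ)/6-31G(d), 9.7 kcal/mol at PBE0-D3(BJ)/def2-SVP, 15.7 kcal/mol at ωB97X-D/def2-SVP and 18.4 kcal/mol at ωB97M-V/def2-TZVP. Now compare these values with the one from the level that produced the geometries. In electronic energy in the gas phase, the change from B3LYP-D3(BJ)/def2-SVP to B3LYP-D3(BJ)/6-31G(d)//B3LYP-D3(BJ)/def2-SVP moves the barrier, counted from the separated molecules, by 0.6 kcal/mol: the two values count as about the same. Take the next method, and in electronic energy in the gas phase, the change from B3LYP-D3(BJ)/def2-SVP to PBE0-D3(BJ)/def2-SVP//B3LYP-D3(BJ)/def2-SVP lowers the barrier, counted from the separated molecules, by 3.0 kcal/mol. Take one more, and in electronic energy in the gas phase, the change from B3LYP-D3(BJ)/def2-SVP to ωB97X-D/def2-SVP//B3LYP-D3(BJ)/def2-SVP raises the barrier, counted from the separated molecules, by 3.0 kcal/mol.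

Last, what does a continuum around the molecules do to the barrier? Going from the gas phase to a conductor-like polarizable continuum model of acetonitrile at B3LYP-D3(BJ)/def2-SVP, in electronic energy, moves the barrier, counted from the separated molecules, by 0.8 kcal/mol: the two values count as about the same. With the second model for that solvent, going from the gas phase to the SMD (solvation model based on density) continuum model of acetonitrile at B3LYP-D3(BJ)/def2-SVP, in electronic energy, moves the barrier, counted from the separated molecules, by 0.6 kcal/mol: the two values count as about the same. Now change the solvent. Going from the gas phase to a conductor-like polarizable continuum model of toluene at B3LYP-D3(BJ)/def2-SVP, in electronic energy, moves the barrier, counted from the separated molecules, by 0.5 kcal/mol: the two values count as about the same. And with its second model, going from the gas phase to the SMD (solvation model based on density) continuum model of toluene at B3LYP-D3(BJ)/def2-SVP, in electronic energy, moves the barrier, counted from the separated molecules, by 0.7 kcal/mol: the two values count as about the same.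

So where does the step lead? The step has a reaction energy of 4.4 kcal/mol in electronic energy between the minima at the two ends of the path at B3LYP-D3(BJ)/def2-SVP in the gas phase. The path closes with a reaction energy of -4.1 kcal/mol in electronic energy between the minima at the two ends of the path at ωB97M-V/def2-TZVP//B3LYP-D3(BJ)/def2-SVP in the gas phase.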